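What the forecaster could see was the drawing of the reaction and the two bonds marked as changing; what it could not see was any number from the calculation. The reaction as drawn is `c1cc(ccc1OC(F)(F)F)[C@H]([N:2](CCC[CH2:5][Br:4])[C@H]1Cn2cc(nc2OC1)[N+](=O)[O-])c1[nH]ccn1>>C1n2c(nc([N+](=O)[O-])c2)OC[C@H]1[N+:2]1([C@@H](c2ccc(OC(F)(F)F)cc2)c2ncc[nH]2)[CH2:5]CCC1.[Br-:4]`. As drawn, the step is a cyclisation in which an amine expels bromide from its own chain. The reactant carries a neutral tertiary amine nitrogen, N2, with a four-carbon chain that ends in C5 bonded to Br4. The product is a cation with a new five-membered ring, beside a bromide ion. N2-C5 forms and C5-Br4 breaks.

The forecaster reasoned that a neutral molecule would become a separated cation and anion in the gas phase, and that this growing charge should raise the barrier. A good leaving group on an unhindered carbon should help. The tether should keep the nucleophile close. The forecaster argued that a five-membered closure could not reach a fully linear attack. The forecaster judged that the electron-withdrawing groups near N2 would weaken it as a nucleophile. The imidazole hydrogen might reach the departing bromide, and the polar rings might stabilise the ion pair. The forecaster concluded with one figure for the barrier and one length for each changing bond. It pictured C5-Br4 stretched beyond its normal length at the saddle point, and it expected N2-C5 to stay longer than in the product.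

Both energies and geometries were taken from the neural network potential OrbMol v2. Throughout, barriers count from the path's first minimum, in gas-phase free energy (1 atm, 298 K, Grimme's treatment of low modes). The step as a whole comes with a 2.5 kcal/mol reaction energy from start to end of the path, with the products still together as an ion pair. For the ring closure itself, the computation returns a barrier that comes to 33.5 kcal/mol. The blind forecast of 24.0 kcal/mol for the barrier was 9.5 kcal/mol too low. The path began from a single starting conformer.

The geometry of the saddle point is the remaining question. GFN2-xTB yielded the bond orders, of Wiberg's kind. The two changing bonds appear with N2-C5 with a bond order of 0.36 in the transition structure and C5-Br4 with a bond order of 0.53. The departing bromine enters the comparison with C5-Br4 at 1.95 Å at the reactant end and C5-Br4 at 2.53 Å at the transition state. The guess of 2.60 Å for C5-Br4 turned out 0.07 Å too long. The new ring bond comes with N2-C5 of length 1.52 Å in the path's last minimum and N2-C5 at 1.95 Å at the transition state. The guess of 2.08 Å for N2-C5 ended up 0.13 Å too long. The potential was built to copy ωB97M-V/def2-TZVPD. The reaction energy is uphill only because nothing solvates the ions in the gas phase: in a polar solvent such a ring closure runs downhill, to the ammonium salt.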